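Notes to self on this sulfine step, starting at the reactant end of the path, where the bonds are those of the two separate molecules as drawn. The reaction: `C[C:4](C)=[S+:6][O-:2].COC[C:9]#[C:7]C>>COC[C:9]1=[C:7](C)[O:2][S:6][C:4]1(C)C`. The step drawn here, read from left to right, is a 1,3-dipolar cycloaddition of a sulfine (a thiocarbonyl oxide) to an alkyne.

Left-hand partner: C4 carries two methyl groups and is double-bonded to S6. S6 holds the formal plus charge and is also bonded to O2, which holds the formal minus charge. That gives a chain of three atoms, C4, S6 and O2, with a reactive end at C4 and another at O2. Right-hand partner: C9 and C7 are joined by a triple bond. C7 carries a methyl group, and C9 carries a methoxymethyl group.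

Now read across the arrow. Two bonds form, C4-C9 and O2-C7. So O2 ends up on the carbon with the methyl group, and C4 on the carbon with the methoxymethyl group. C4-S6 drops to a single bond. C9-C7 is a double bond in the drawn product. The formal charges are gone on the right-hand side, and C4 is a saturated carbon there, still holding both methyl groups.

The drawn product holds a five-membered ring. Going round it: C4, S6, O2, C7, C9, and back to C4.

Conventions, to keep straight when I come back to this. What follows is electronic energy at B3LYP-D3(BJ)/def2-SVP in the gas phase, with each barrier counted from the complex of the two partners, wherever nothing else is named. By bond order is meant the Wiberg bond order in the IAO basis.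

The pairs to watch along the path are C4 with C9 and O2 with C7. Once 1% of the stretch of the path in which the bonds change lies behind, the electronic energy at B3LYP-D3(BJ)/def2-SVP in the gas phase has come to 12.8 kcal/mol above the complex of the two partners; C4-C9 measures 2.68 Å (bond order 0.05), O2-C7 measures 2.54 Å (0.06).

Where does the transition state lie? 36% of the stretch of the path in which the bonds change lies before the transition state.

And how does it rate by the bond orders? Early or late is judged here by the bond orders: on average the two forming bonds have come 30% of their way at the transition state (early under 40%, late over 60%), which makes it early; the place on the way, in per cent of the stretch, is a second measure.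

How high does the transition state stand? The calculation finds a barrier that comes to 21.8 kcal/mol above the complex of the two partners, in electronic energy at B3LYP-D3(BJ)/def2-SVP in the gas phase. Right beside it goes a barrier that comes to 28.6 kcal/mol above the complex of the two partners, in electronic energy at ωB97M-V/def2-TZVP//B3LYP-D3(BJ)/def2-SVP in the gas phase. The path has a single stage.

Now the same pairs again, C4 with C9 and O2 with C7. Once 48% of the stretch of the path in which the bonds change lies behind, the electronic energy at B3LYP-D3(BJ)/def2-SVP in the gas phase has come to 19.1 kcal/mol above the complex of the two partners; C4-C9 measures 2.10 Å (bond order 0.52), O2-C7 measures 2.01 Å (0.46).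

The path goes on beyond the point at 48% of that stretch: the energy there is still 70.2 kcal/mol above the minimum at the product end of the path. The calculation gives a reaction energy that comes to -51.1 kcal/mol between the minima at the two ends of the path, in electronic energy at B3LYP-D3(BJ)/def2-SVP in the gas phase. The def2-SVP basis is too small for the bonds of oxidised sulfur. B3LYP-D3(BJ)/def2-SVP puts this step's reaction energy too low: on the same geometries ωB97M-V/def2-TZVP gives -42.7 kcal/mol.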